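Trust nothing yet but the drawing. At the reactant end of the path stands `CC(=O)[N-][N+]#CC(C)C`, and the step as drawn runs `CC(C)[C:3]#[N+:6][N-:2][C:1](C)=[O:8]>>CC(C)[c:3]1[o:8][c:1](C)[n:2][n:6]1`. The step drawn here, read from left to right, is a ring closure of an N-acyl nitrile imine to a 1,3,4-oxadiazole.

Now read the atoms one by one. C3 carries the isopropyl group and is joined by a triple bond to N6, which bears the formal positive charge. N6 is bonded to N2, which bears the formal negative charge. N2 is bonded to C1, and C1 carries a methyl group and a double bond to O8. The chain therefore runs from C3 through N6, N2 and C1 to O8. The product as drawn holds a five-membered ring, with no formal charge left on either nitrogen. In that ring O8 stands between C1 and C3, and the two nitrogens stay bonded to each other.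

One bond forms as drawn: C3-O8, and it closes the ring. Talk of bonds needs a yardstick: by bond order is meant the Wiberg bond order in the IAO basis. With the ring written in alternating single and double bonds, C1-O8 drops to a single bond and N2-C1 rises to a double bond. C3-N6 begins as a triple bond and ends inside the ring.

Energies need a stated convention as well: unless something else is named, an energy here is an electronic energy at B3LYP-D3(BJ)/def2-SVP in the gas phase, and a barrier is counted from the minimum at the reactant end of the path.

Look at C3 and O8. How far apart do they stand near the start of the stretch, and at what energy? 1% into the stretch of the path in which the bonds change, the electronic energy at B3LYP-D3(BJ)/def2-SVP in the gas phase stands at 4.5 kcal/mol above the minimum at the reactant end of the path; C3-O8 is 2.59 Å long (bond order 0.11).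

Where does the transition state lie? The transition state lies at 25% of the stretch of the path in which the bonds change. How high is it? The calculation finds a barrier in electronic energy above the minimum at the reactant end of the path at B3LYP-D3(BJ)/def2-SVP in the gas phase that comes to 5.6 kcal/mol. Beside it stands a barrier in electronic energy above the minimum at the reactant end of the path at ωB97M-V/def2-TZVP//B3LYP-D3(BJ)/def2-SVP in the gas phase that comes to 4.0 kcal/mol. How far has the bond change come at the transition state? Judged by how far the bond change has come at the transition state, 14% (under 40% early, over 60% late), the transition state is early; the per cent of the stretch says where it lies on the way, which is another measure. The path runs in one stage.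

Keep an eye on C3-O8. Where on the stretch is that bond half changed? C3-O8 is half changed at 63% of the stretch of the path in which the bonds change. Is C3-O8 a bond worth the name, by length and by order? 99% into the stretch of the path in which the bonds change, the electronic energy at B3LYP-D3(BJ)/def2-SVP in the gas phase stands at 25.5 kcal/mol below the minimum at the reactant end of the path; C3-O8 is 1.45 Å long (bond order 1.01).

At 99% of that stretch the path is not yet at its end: the energy there lies 7.7 kcal/mol above the minimum at the product end of the path. The calculation assigns the step a -33.2 kcal/mol reaction energy in electronic energy between the minima at the two ends of the path at B3LYP-D3(BJ)/def2-SVP in the gas phase. With the geometries unchanged, a better level, ωB97M-V/def2-TZVP, gives this step a reaction energy of -40.9 kcal/mol.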